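The drawing shows which groups sit at the reacting atoms: in `[N-:1]=[N+:8]=[O:2].CC(C)(C)O/[CH:6]=[CH:9]\C>>CC(C)(C)O[C@@H:6]1[N:1]=[N:8][O:2][C@@H:9]1C`, the alkene carbon C6 carries a tert-butoxy group through its ether oxygen and one hydrogen, and the alkene carbon C9 carries a methyl group and one hydrogen. As drawn, from left to right, this step is a 1,3-dipolar cycloaddition of nitrous oxide to an alkene. On the left stand two molecules. Nitrous oxide is a chain of three atoms, N1, N8 and O2, drawn with a negative charge on the end nitrogen N1, a positive charge on the central nitrogen N8, and a double bond on each side of N8. The alkene is an enol ether, drawn with the tert-butoxy and methyl groups cis across the double bond between C6 and C9. On the right stands one neutral molecule, a five-membered ring of C6, N1, N8, O2 and C9, with a double bond between its two nitrogens. The new bonds are N1-C6 and O2-C9: the end nitrogen joins the carbon bearing the tert-butoxy group, and the oxygen joins the carbon bearing the methyl group. C9-C6 drops to a single bond. O2-N8 drops to a single bond. The drawn charges on N1 and N8 are gone. C6 and C9 are stereocentres in the ring, and the tert-butoxy and methyl groups stand cis on it. A reaction energy is the difference between the separate, relaxed molecules of the two sides; the energies are electronic, in the gas phase; the geometries come from B3LYP-D3(BJ)/def2-SVP and stay the same at both levels. This step's reaction energy reads -7.7 kcal/mol at B3LYP-D3(BJ)/def2-SVP and -3.7 kcal/mol at B3LYP-D3(BJ)/def2-TZVP, a shift of +4.0 kcal/mol. Within the class, over 284 counted steps, the median shift is +4.0 kcal/mol and eight of ten fall between +3.4 kcal/mol and +4.7 kcal/mol; this step, one of those counted, lies inside that span. On a further step of the class, add 4.0 kcal/mol to its reaction energy at B3LYP-D3(BJ)/def2-SVP to estimate the one at B3LYP-D3(BJ)/def2-TZVP, give or take 0.7 kcal/mol (how far that span reaches from its median); such a margin covers the move from one level to the other and says nothing of the error left at the second. Worked on this step, -7.7 kcal/mol plus 4.0 kcal/mol makes -3.7 kcal/mol: the value at B3LYP-D3(BJ)/def2-TZVP, to the tenth; the rule aside, 4.0 kcal/mol separates the value at B3LYP-D3(BJ)/def2-SVP from the value at B3LYP-D3(BJ)/def2-TZVP.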